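Let's walk through this one together, and start with the drawing: `C/[CH:5]=[C:2](C)\[C:8](C)=[C:4](/C)O>>C[CH:5]1[C:2](C)=[C:8](C)[C:4]1(C)O`. What sits on the four carbons that matter? C4 carries a hydroxyl group and a methyl group. C8 and C2 carry one methyl group each. C5, at the other end of the chain, carries a methyl group and a hydrogen.

Now compare the two sides. What has to change? C4-C5 forms, and the chain closes to a ring of four carbons with one double bond in it. C4-C8 drops to a single bond, C2-C5 drops to a single bond, and C8-C2 rises to a double bond. All of that happens in the same step, and at the saddle point the reacting atoms form a ring of four atoms.

The saddle point and the minima on both sides were optimised at B3LYP-D3(BJ)/def2-SVP in gas phase. Two other levels, M06-2X/def2-TZVP and ωB97M-V/def2-TZVP, are single points on those same structures. So you have two open questions. How high is the barrier to this ring closure at each level? And how far does the number differ from one level to the next?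

One convention before we go on: energies are given in electronic energy at B3LYP-D3(BJ)/def2-SVP in the gas phase, unless something else is named, and a barrier is counted from the minimum at the reactant end of the path. What does leaving the geometry's own level do to the barrier? Take the two other levels in turn. For the first, set against B3LYP-D3(BJ)/def2-SVP, M06-2X/def2-TZVP//B3LYP-D3(BJ)/def2-SVP raises the barrier, counted from the minimum at the reactant end of the path, by 3.6 kcal/mol, both in electronic energy in the gas phase. For the second, set against B3LYP-D3(BJ)/def2-SVP, ωB97M-V/def2-TZVP//B3LYP-D3(BJ)/def2-SVP raises the barrier, counted from the minimum at the reactant end of the path, by 2.0 kcal/mol, both in electronic energy in the gas phase.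

And the barriers themselves? Keeping the structures of the saddle point and of the minima on both sides as B3LYP-D3(BJ)/def2-SVP gave them, the barrier in electronic energy above the minimum at the reactant end of the path in the gas phase is 39.0 kcal/mol at B3LYP-D3(BJ)/def2-SVP, 42.7 kcal/mol at M06-2X/def2-TZVP and 41.1 kcal/mol at ωB97M-V/def2-TZVP.

What about the far end of the path, where the ring stands finished? The calculation comes to a reaction energy of 5.9 kcal/mol in electronic energy between the minima at the two ends of the path at B3LYP-D3(BJ)/def2-SVP in the gas phase. Next to it stands a reaction energy of 5.3 kcal/mol in electronic energy between the minima at the two ends of the path at M06-2X/def2-TZVP//B3LYP-D3(BJ)/def2-SVP in the gas phase. The third entry is a reaction energy of 3.2 kcal/mol in electronic energy between the minima at the two ends of the path at ωB97M-V/def2-TZVP//B3LYP-D3(BJ)/def2-SVP in the gas phase.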